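The first thought on seeing these structures asks what has to leave the ring: `F[C:6]1=[C:4](c2ccccn2)[O:9][C:2](=[O:7])[C:1]1=[O:5]>>[O+:7]#[C-:2].F[C:6]([C:4](c1ccccn1)=[O:9])=[C:1]=[O:5]`.

As drawn, from left to right, this step is a loss of carbon monoxide from a furan-2,3-dione to an alpha-oxoketene.

The ring of the reactant has five atoms. Fluorine sits on C6 and a pyridine ring on C4. C2 lies between O9 and C1 and carries O7, while C1 carries O5. O9-C2 and C2-C1 break, and C2 leaves with O7 as carbon monoxide.

The forecaster reasoned that the four ring atoms left behind would unfold into a ketene at C1 and a ketone at C4. The forecaster argued that C2-C1 should be weak already in the reactant because it would join two electron-poor carbons. That bond was thought to stretch well, while O9-C2 should stretch less. The forecaster reasoned that lone-pair donation from O9 into C2 would last until late. The forecaster pictured a transition state lying roughly midway between reactant and product. The forecaster reasoned that the pyridine ring would lower the cost of unfolding the ring. The forecaster judged that the fluorine would have a small net effect on the barrier. The forecaster assumed that moderate heating would be enough for the step and inferred its barrier from that.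

What does the calculation say, item by item? The lengths have to come before anything else can be judged. How far does the carbon-oxygen bond stretch? The optimised path runs from O9-C2 at 1.39 Å at the reactant end of the path to O9-C2 at 2.22 Å at the transition state.

The forecast of 1.75 Å for O9-C2 is 0.47 Å shorter than the calculated value.

And the carbon-carbon bond? Its course leads from C2-C1 at 1.55 Å at the reactant end of the path to C2-C1 at 2.19 Å at the transition state.

The forecast of 2.05 Å for C2-C1 is 0.14 Å shorter than the calculated value and counts as a hit. The guess that O9-C2 would stretch less than C2-C1 does not hold: O9-C2 has stretched further at the transition state.

A distance alone leaves open how much bonding remains at that point, so a second measure is needed. By bond order is meant the Wiberg bond order in the IAO basis, by charge the IAO charge, at B3LYP-D3(BJ)/def2-SVP. The saddle point carries an O9-C2 bond order of 0.17 at the transition state and a C2-C1 bond order of 0.27. O9-C2 has covered 84% of the way to its product bond order, and C2-C1 has covered 69% of the way to its product bond order. On average the two breaking bonds stand at 77% of their change in bond order.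

On the position of the saddle point along the path, the blind forecast that the transition state would be central does not hold: this is a late transition state.

What can be said of the sequence? Along the path C2-C1 lags behind O9-C2, and the path runs in one stage. The optimised saddle point has a single imaginary frequency of 161i cm-1. O9-C2 makes up 30% of the stretching of the two breaking bonds in the imaginary mode, and C2-C1 makes up 70% of the stretching of the two breaking bonds in the imaginary mode.

What of the atoms that stay behind in the ketene fragment? The same structure shows an O9-C4 bond order of 1.62 at the transition state, a C1-C6 bond order of 1.43 and a C1-O5 bond order of 2.00. And the carbon that departs? Its charge goes from 0.47 e on C2 at the reactant end of the path to 0.25 e on C2 at the transition state.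

Now the energies. Unless something else is named, an energy here is an electronic energy at ωB97M-V/def2-TZVP on geometries from B3LYP-D3(BJ)/def2-SVP in the gas phase and a barrier is counted from the minimum at the reactant end of the path. What separates the two ends of the step? Next comes a reaction energy that comes to 20.9 kcal/mol in electronic energy between the minima at the two ends of the path at ωB97M-V/def2-TZVP//B3LYP-D3(BJ)/def2-SVP in the gas phase.

How high is the climb? The calculation arrives at a barrier that comes to 33.7 kcal/mol in electronic energy above the minimum at the reactant end of the path at ωB97M-V/def2-TZVP//B3LYP-D3(BJ)/def2-SVP in the gas phase.

The blind forecast of 31.0 kcal/mol for the barrier in electronic energy above the minimum at the reactant end of the path at ωB97M-V/def2-TZVP//B3LYP-D3(BJ)/def2-SVP in the gas phase lies 2.7 kcal/mol under the calculated value.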